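Before any number, what do the structures themselves say? The step as drawn is `CC[N+:2]([B-:9](F)(F)[CH2:6][CH:1]=[CH2:4])=[C:3](C)C>>CC[N:2]([B:9](F)F)[C:3](C)(C)[CH2:4][CH:1]=[CH2:6]`. B9 bears two fluorines and an allyl chain, attached through C6, and it carries the formal negative charge. N2 is bonded to B9, bears an ethyl group and carries the formal positive charge. C3 is double-bonded to N2 and bears two methyl groups. The far end of the allyl chain, C4, is a terminal methylene. As drawn, from left to right, this step is a transfer of the allyl group from boron to the imine carbon within the adduct of an allylborane with an imine, over a ring of six, giving an aminoborane. Two bonds are at stake: C4-C3 forms and C6-B9 breaks. In the same step, C1-C6 rises to a double bond, C4-C1 drops to a single bond and N2-C3 drops to a single bond. At the saddle point the reacting atoms form a ring of six, in a boat.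

None of this says how high that saddle point stands. What has to be known is what the word barrier refers to: which kind of energy, counted from where, at which level? The convention comes before the number. The setting, unless another is named: electronic energy, ωB97M-V/def2-TZVP//B3LYP-D3(BJ)/def2-SVP, the gas phase, with a barrier measured from the reactant at its lowest located minimum. The calculation arrives at a barrier of 26.1 kcal/mol in electronic energy above the reactant at its lowest located minimum at ωB97M-V/def2-TZVP//B3LYP-D3(BJ)/def2-SVP in the gas phase.

Does that number survive once zero-point motion is counted? Counted that way, the climb comes out as a barrier of 26.2 kcal/mol in electronic energy with zero-point energy above the reactant at its lowest located minimum at ωB97M-V/def2-TZVP//B3LYP-D3(BJ)/def2-SVP in the gas phase. What about enthalpy? The enthalpy of activation is the enthalpy of the transition state minus that of the reactant. For this saddle point the step has a barrier of 25.4 kcal/mol in enthalpy above the reactant at its lowest located minimum at ωB97M-V/def2-TZVP//B3LYP-D3(BJ)/def2-SVP in the gas phase. Free energy is the next thing to ask for. Its value is a barrier of 27.4 kcal/mol in free energy (harmonic, 1 atm) above the reactant at its lowest located minimum at ωB97M-V/def2-TZVP//B3LYP-D3(BJ)/def2-SVP in the gas phase. Does the handling of low modes change the answer? The treatment after Grimme brings a barrier of 27.4 kcal/mol in free energy (low modes after Grimme, 1 atm) above the reactant at its lowest located minimum at ωB97M-V/def2-TZVP//B3LYP-D3(BJ)/def2-SVP in the gas phase. And the standard state? The harmonic treatment brings a barrier of 27.4 kcal/mol in free energy (harmonic, 1 M) above the reactant at its lowest located minimum at ωB97M-V/def2-TZVP//B3LYP-D3(BJ)/def2-SVP in the gas phase. With the Grimme treatment the calculation has a barrier of 27.4 kcal/mol in free energy (low modes after Grimme, 1 M) above the reactant at its lowest located minimum at ωB97M-V/def2-TZVP//B3LYP-D3(BJ)/def2-SVP in the gas phase.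

How much of the number belongs to the method? Hold the geometries and change the functional and the basis set. On the geometries optimised at B3LYP-D3(BJ)/def2-SVP, the saddle point's and those of the minima on both sides, the barrier in electronic energy above the reactant at its lowest located minimum in the gas phase comes to 20.7 kcal/mol at B3LYP-D3(BJ)/def2-SVP, 20.4 kcal/mol at B3LYP-D3(BJ)/6-31G(d), 20.3 kcal/mol at PBE0-D3(BJ)/def2-SVP, 26.3 kcal/mol at ωB97X-D/def2-TZVP and 26.1 kcal/mol at ωB97M-V/def2-TZVP. Each shift can be asked for in turn: from B3LYP-D3(BJ)/def2-SVP to B3LYP-D3(BJ)/6-31G(d)//B3LYP-D3(BJ)/def2-SVP the barrier, counted from the reactant at its lowest located minimum, moves by 0.3 kcal/mol: the two values count as about the same; both barriers are in electronic energy in the gas phase. Likewise, from B3LYP-D3(BJ)/def2-SVP to PBE0-D3(BJ)/def2-SVP//B3LYP-D3(BJ)/def2-SVP the barrier, counted from the reactant at its lowest located minimum, moves by 0.4 kcal/mol: the two values count as about the same; both barriers are in electronic energy in the gas phase. And from B3LYP-D3(BJ)/def2-SVP to ωB97X-D/def2-TZVP//B3LYP-D3(BJ)/def2-SVP the barrier, counted from the reactant at its lowest located minimum, rises by 5.6 kcal/mol; both barriers are in electronic energy in the gas phase.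

Where does the step end? The step shows a reaction energy of -12.8 kcal/mol in electronic energy between the minima at the two ends of the path at B3LYP-D3(BJ)/def2-SVP in the gas phase. The step has a reaction energy of -13.7 kcal/mol in electronic energy between the minima at the two ends of the path at ωB97M-V/def2-TZVP//B3LYP-D3(BJ)/def2-SVP in the gas phase.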